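`COC(=O)[C:3](/[CH:2]=[N:8]/c1cccc(Cl)c1)=[N+:5]=[N-:9]`

Notes to self on this ring closure. C3 is the diazo carbon: it carries the methyl ester and is bonded to C2, the CH carbon of the imine. N5 is the inner diazo nitrogen, with the formal plus charge, and N9 is the outer one, with the formal minus charge. N8 is the imine nitrogen, and it carries a chlorophenyl ring with the chlorine meta to the ring carbon bonded to N8.

The reaction as drawn: `COC(=O)[C:3](/[CH:2]=[N:8]/c1cccc(Cl)c1)=[N+:5]=[N-:9]>>COC(=O)[c:3]1[cH:2][n:8](-c2cccc(Cl)c2)[n:9][n:5]1`.

Walk along the chain: N9, N5, C3, C2, N8. That is five atoms in a row, with N9 at one end and N8 at the other. Join the two ends and a five-membered ring closes, so the new bond is N8-N9. Nothing leaves, so reactant and product are isomers. The product is a triazole with three nitrogens in a row, N5, N9 and N8, and two carbons, C2 and C3. The formal charges of the diazo unit are gone from the drawing of the product.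

Now the bookkeeping, using one alternating drawing of the triazole. C2-C3, a single bond in the reactant, rises to a double bond. N8-C2, the imine double bond, drops to a single bond, and so does the C3-N5 double bond of the diazo unit. N5-N9 is drawn double in the reactant and also in this drawing of the ring. The substituents travel unchanged: the ester stays on C3, the hydrogen on C2 and the chlorophenyl ring on N8, which now has three neighbours: C2, N9 and the aryl carbon.

So the question for this step is how high the barrier to joining N8 and N9 is.

Each number in a solvent rests on single points at the gas-phase geometries, in electronic energy at B3LYP-D3(BJ)/def2-SVP, and is set against the gas phase; the barrier is counted from the minimum at the reactant end of the path; up to 0.5 kcal/mol counts as about the same. For this closure of the chain the calculation finds a barrier of 7.4 kcal/mol in the gas phase. In acetonitrile the conductor-like model raises the barrier by 0.3 kcal/mol and SMD lowers it by 0.4 kcal/mol: both count as about the same as in the gas phase. In toluene the conductor-like model raises the barrier by 0.2 kcal/mol and SMD lowers it by 0.5 kcal/mol: both count as about the same as in the gas phase. Between the two solvents in the conductor-like model the barrier differs by 0.1 kcal/mol, which counts as about the same. By charge is meant the IAO charge. The labelled atoms are C2, C3, N5, N8 and N9, the ring atoms of the triazole as drawn; at them N8-N9 forms, C2-C3 rises to a double bond, and N8-C2 and C3-N5 drop to single bonds. Signs aside, the labelled atoms bear 0.25 e less charge at the transition state than at the reactant end of the path. In every 100 steps computed alike whose labelled atoms bear over 0.10 e less charge, signs aside, at the transition state, acetonitrile in the conductor-like model lowers the barrier in 31, raises it in 34 and leaves it about the same in 35: this step belongs to the 35 with about the same barrier; in SMD acetonitrile leaves this step's barrier about the same.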